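The bonds to make and break sit in `Br[C:5]#[N+:9][O-:2]` and `CS(=O)(=O)/[CH:7]=[CH:4]/C`: C5 and O2 each have to take a new partner from the pair C4 and C7, and C4-C7 drops to a single bond. Look at what the atoms carry. C7 holds the methylsulfonyl group, C4 holds the methyl group, and C5 holds the bromine. How many ways can the pairing go? Two.

Take the methylsulfonyl-bearing carbon at oxygen path: `Br[C:5]#[N+:9][O-:2].CS(=O)(=O)/[CH:7]=[CH:4]/C>>CS(=O)(=O)[C@H:7]1[O:2][N:9]=[C:5](Br)[C@@H:4]1C`. Here C5-C4 forms and O2-C7 forms, and you arrive at `C[C@H:4]1[C:5](Br)=[N:9][O:2][C@@H:7]1S(C)(=O)=O`, with C7 joined to the ring oxygen. Now the methylsulfonyl-bearing carbon at carbon path: `Br[C:5]#[N+:9][O-:2].CS(=O)(=O)/[CH:7]=[CH:4]/C>>CS(=O)(=O)[C@H:7]1[C:5](Br)=[N:9][O:2][C@@H:4]1C`. Here C5-C7 forms and O2-C4 forms, and you arrive at `C[C@H:4]1[O:2][N:9]=[C:5](Br)[C@@H:7]1S(C)(=O)=O`, with C7 joined to the bromine-bearing carbon. Read the two products side by side. Each holds a five-membered ring of O2, N9, C5, C4 and C7, with C5 doubly bonded to N9. The two rings differ in where the methyl and methylsulfonyl groups stand.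

That leaves two questions open for you. How high is the barrier on each path? And what tells the two transition states apart?

In both paths the reacting atoms form a ring of five atoms at the transition state. Start with the path that joins C7 to O2. What do its two new bonds measure? The optimised structure has C5-C4 at 2.22 Å and O2-C7 at 2.40 Å at the transition state of the methylsulfonyl-bearing carbon at oxygen path. Turn to the rival pairing and ask the same thing. Its saddle point shows C5-C7 at 2.29 Å and O2-C4 at 2.23 Å at the transition state of the methylsulfonyl-bearing carbon at carbon path.

Now for the barriers. The setting, unless another is named: electronic energy, ωB97M-V/def2-TZVP//B3LYP-D3(BJ)/def2-SVP, the gas phase, with a barrier measured from the separated molecules. Put the two saddle points on that footing and you find this: going from the methylsulfonyl-bearing carbon at carbon path to the methylsulfonyl-bearing carbon at oxygen path raises the barrier in electronic energy above the separated molecules at ωB97M-V/def2-TZVP//B3LYP-D3(BJ)/def2-SVP in the gas phase by 1.6 kcal/mol, from 8.6 kcal/mol to 10.2 kcal/mol. The result for the fork is plain: the methylsulfonyl-bearing carbon at carbon path is favoured over the methylsulfonyl-bearing carbon at oxygen path, of the paths computed.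

What sets the two transition states apart? Look at the products again. Do their reaction energies differ? The reaction energy in electronic energy between the separate, relaxed molecules of the two sides at ωB97M-V/def2-TZVP//B3LYP-D3(BJ)/def2-SVP in the gas phase on the methylsulfonyl-bearing carbon at carbon path, -57.2 kcal/mol, and that on the methylsulfonyl-bearing carbon at oxygen path, -57.2 kcal/mol, are about the same.

Now the charges, and how far the bonds have come. The charges are IAO charges and the bond orders are of Wiberg's kind, in the IAO basis, at B3LYP-D3(BJ)/def2-SVP. Begin with the two atoms that take new partners in `[O-:2][N+:9]#[C:5]Br`: the two paths are about the same in the charge on C5 and the charge on O2, all at the transition state. Turn to the other molecule, where the pairing is reversed. How does the charge divide between its two carbons on each path? The calculation places C7 with a charge of -0.41 e at the transition state of the methylsulfonyl-bearing carbon at carbon path, next to C4 with a charge of -0.06 e. At the rival saddle point you find C7 with a charge of -0.36 e at the transition state of the methylsulfonyl-bearing carbon at oxygen path, next to C4 with a charge of -0.11 e.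

How far along the path do the saddle points lie? The transition state is early in both paths. And what of the balance between the two new bonds on the path that joins C5 to C7? At the transition state of the methylsulfonyl-bearing carbon at carbon path, C5-C7 and O2-C4 are about equally far along.

Finally, for the barriers on the geometry's own footing, the barrier in electronic energy above the separated molecules at B3LYP-D3(BJ)/def2-SVP in the gas phase on the methylsulfonyl-bearing carbon at carbon path, 2.6 kcal/mol, is lower than that on the methylsulfonyl-bearing carbon at oxygen path, 4.1 kcal/mol.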